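The forecaster could see the structures and the bonds that change, but it could see no number of the calculation. The step as drawn is `CC(=O)/[CH:8]=[N+:6](/C)[CH2-:1].CC(=O)[C:4](C)=[CH2:7]>>CC(=O)[C@@H:8]1[N:6](C)[CH2:1][C@@:4](C)(C(C)=O)[CH2:7]1`. As drawn, from left to right, this step is a 1,3-dipolar cycloaddition of an azomethine ylide to an alkene. Partner A is `[CH2-:1]/[N+:6](C)=[CH:8]\C(C)=O`, which bears C1, N6 and C8, and partner B is `[CH2:7]=[C:4](C)C(C)=O`, which bears C4 and C7. On partner A, C8 carries an acetyl group, N6 carries a methyl group, and C1 is a bare methylene. On partner B, C4 carries a methyl group and an acetyl group, and C7 is a terminal methylene. Two bonds must form, C8-C7 and C1-C4. The product is a five-membered ring with one nitrogen.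

The forecaster reasoned that C4 would become a quaternary carbon. It argued that approach of C1 to so substituted a centre would be costly. C1-C4 should therefore lag and should stay long at the transition state. The forecaster judged that the bare methylene at C7 would let C8-C7 lead, even with C8 as the less nucleophilic end of the ylide. C8-C7 should be the shorter of the two, and the ring should still be open.

For the height of the climb, the forecaster reasoned that the acetyl group on C8 would stabilise the ylide. It also reasoned that the most nucleophilic ylide carbon would have to attack the more substituted and less electrophilic alkene carbon. The acetyl group on C4 might help by lowering the acceptor orbital of the alkene. Forming a quaternary centre and losing ylide conjugation should push the barrier upward. With both bonds long and slight pyramidalisation at C4, the transition state should come early on the path.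

The calculation starts from the same structures. Unless something else is named, barriers are counted from the complex of the two partners and given in electronic energy, in the gas phase, at PBE0-D3(BJ)/def2-TZVP//B3LYP-D3(BJ)/def2-SVP. The optimised saddle point carries a single imaginary frequency of 301i cm-1, and the path runs in one stage. Its height comes out as a barrier of 3.9 kcal/mol at PBE0-D3(BJ)/def2-TZVP//B3LYP-D3(BJ)/def2-SVP in the gas phase, in electronic energy, above the complex of the two partners. The blind forecast of 14.0 kcal/mol for the barrier in electronic energy above the complex of the two partners at PBE0-D3(BJ)/def2-TZVP//B3LYP-D3(BJ)/def2-SVP in the gas phase turned out 10.1 kcal/mol too high. Across the whole step the calculation arrives at a reaction energy of -40.3 kcal/mol at PBE0-D3(BJ)/def2-TZVP//B3LYP-D3(BJ)/def2-SVP in the gas phase, in electronic energy, between the minima at the two ends of the path.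

The cost of reaching the saddle point can be split by partner: the electronic distortion energy of partner A at B3LYP-D3(BJ)/def2-SVP in the gas phase, 10.1 kcal/mol, and that of partner B, 9.7 kcal/mol, are about the same. Against this stands an electronic interaction energy of -25.4 kcal/mol between the two distorted partners at the transition state at B3LYP-D3(BJ)/def2-SVP in the gas phase. In the frontier orbitals, the gap from the HOMO of partner A to the LUMO of partner B at B3LYP-D3(BJ)/def2-SVP, 3.7 eV, is smaller than the gap from the HOMO of partner B to the LUMO of partner A at B3LYP-D3(BJ)/def2-SVP, 5.6 eV.

The geometry comes next. The optimised structure has C8-C7 measuring 2.21 Å at the transition state. The forecast of 2.20 Å for C8-C7 turned out 0.01 Å too short, which counts as a hit. At the other end of the ylide, the calculation shows C1-C4 measuring 2.44 Å. The forecast of 2.55 Å for C1-C4 turned out 0.11 Å too long, which counts as a hit. The finished ring has C8-C7 measuring 1.56 Å at the product end of the path and C1-C4 measuring 1.59 Å.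

Lengths alone leave open how much bonding has been built up, and electron counts can speak to that. By bond order is meant the Wiberg bond order in the IAO basis, by charge the IAO charge, at B3LYP-D3(BJ)/def2-SVP. Between the partners, partner A has given up 0.21 e of charge at the transition state, and partner B has taken up 0.21 e of charge at the transition state. The two new contacts carry a C8-C7 bond order of 0.37 at the transition state and a C1-C4 bond order of 0.24. Two bonds of the old framework show a C7-C4 bond order of 1.46 and a C1-N6 bond order of 1.42.

How far along the path does this place the saddle point? Bond by bond, C8-C7 has made 36% of its change in bond order, and C1-C4 has made 24% of its change in bond order. For the pair, the two forming bonds have made 30% of their change in bond order on average. The blind forecast that the transition state would be early holds: the transition state is early.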